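Question: for the addition of `C[Si](C)(C)[N:8]=[N+:7]=[N-:9]` to `[CH2:2]=[CH:3]N(C)C` giving `CN(C)[C@@H]1CN([Si](C)(C)C)N=N1`, how high is the barrier, how long are the two new bonds at the saddle point, and where on the path does that saddle point lie?

The forecaster could see the drawn structures, the list of bonds that change, the level and the medium; it could see no energy, no length and no bond order. What the drawings show is this. Three nitrogen atoms stand in a row, N8, N7 and N9, and N8 carries the trimethylsilyl group. The other molecule has a double bond between C2 and C3, and C3 carries the dimethylamino group. N8-C2 forms and N9-C3 forms, so a ring closes, and the product as drawn has a five-membered ring.

The forecaster reasoned that the amino group pushes electron density onto the terminal carbon C2, and that this carbon should open the attack. It thought that joining this carbon to the silyl-bearing nitrogen was the less natural pairing, since the other end of the nitrogen chain should be the electrophilic one. The barrier was therefore expected to lie above that of a well-paired case, yet the forecaster judged that the reactivity of the alkene would keep it moderate. For the geometry, the forecaster expected unequal bond making: the contact at C2 should be the closer one, while the contact at the amino-bearing C3 should stay longer. On the position of the saddle point, the forecaster argued that the release of energy and the long new bonds should pull it toward the reactants, and that the bending of the nitrogen chain should push it back; its guess was central.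

Now the calculation, beginning with names: partner A is `C[Si](C)(C)[N:8]=[N+:7]=[N-:9]`, which bears N7, N8 and N9, and partner B is `[CH2:2]=[CH:3]N(C)C`, which bears C2 and C3. The reacting atoms form a ring of five atoms at the saddle point, which has a single imaginary frequency of 439i cm-1, and the path runs in one stage.

The geometry comes next. The optimised structure has N8-C2 at 2.03 Å at the transition state. On that distance, the forecast of 2.10 Å for N8-C2 is 0.07 Å longer than the calculated value and counts as a hit. The other new contact is N9-C3 at 2.20 Å. The forecast of 2.40 Å for N9-C3 is 0.20 Å longer than the calculated value.

For the energies a convention is needed: barriers are counted from the separated molecules; unless something else is named they are given in electronic energy, in the gas phase, at M06-2X/def2-TZVP//B3LYP-D3(BJ)/def2-SVP. The cost of reaching the saddle-point geometry can be split between the two molecules: the electronic distortion energy of partner B at B3LYP-D3(BJ)/def2-SVP in the gas phase, 9.7 kcal/mol, is smaller than that of partner A, 29.4 kcal/mol. Set against this cost is an electronic interaction energy of -18.3 kcal/mol between the two distorted partners at the transition state at B3LYP-D3(BJ)/def2-SVP in the gas phase. The climb itself comes out as a barrier of 29.3 kcal/mol in electronic energy above the separated molecules at M06-2X/def2-TZVP//B3LYP-D3(BJ)/def2-SVP in the gas phase. Here the blind forecast of 18.0 kcal/mol for the barrier in electronic energy above the separated molecules at M06-2X/def2-TZVP//B3LYP-D3(BJ)/def2-SVP in the gas phase lies 11.3 kcal/mol under the calculated value. Beyond the saddle point, the ring closure ends with a reaction energy of -17.5 kcal/mol in electronic energy between the separate, relaxed molecules of the two sides at M06-2X/def2-TZVP//B3LYP-D3(BJ)/def2-SVP in the gas phase.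

What remains is the place of the saddle point on the path, and for that the bond orders are read; by bond order is meant the Wiberg bond order in the IAO basis, by charge the IAO charge, at B3LYP-D3(BJ)/def2-SVP. Computed in this way, N8-C2 has made 43% of its change in bond order at the transition state, and N9-C3 has made 36% of its change in bond order. In the same terms, on average the two forming bonds stand at 39% of their change in bond order. As to the position, the blind forecast that the transition state would be central does not hold: the saddle point is early.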